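We put the step on the board: `[Pd+:1]<-1<-2(<-[CH2:6]=[CH2:2]2)(<-[P:3](C)(c2c(cccc2)[P:5]1(C)C)C)[c:4]1c(OCC(=O)c2ccc(cc2)Cl)cccc1>>[Pd+:1]<-1<-2([CH2:6][CH2:2][c:4]13ccccc3OCC(c1ccc(cc1)Cl)=O)<-[P:5](C)(c1c(cccc1)[P:3]2(C)C)C`. We begin at the chlorine on the outer benzene ring and walk inward. Across that ring from the chlorine sits a ketone, whose carbonyl carbon is bonded to a methylene group. The methylene carries an ether oxygen, and the oxygen sits on a second benzene ring, on the carbon next to C4. C4 is bonded to Pd1, and with that we reach the metal. The step is the shift of an aryl carbon from cationic palladium to a bound alkene. Around Pd1 we also find the alkene, held side-on through C2 and C6, and the phosphorus atoms P3 and P5, each carrying methyl groups. The ligands on Pd1 at the start include bis(dimethylphosphino)benzene. The system holds one positive charge in all, with no counterion. The neural network potential OrbMol v2 produced both energies and geometries. As drawn, C4-C2 forms, Pd1-C2 breaks, Pd1-C4 loosens, Pd1-C6 goes from dative to single and C6-C2 drops from a double to a single bond. In the end structure, C2 is bonded to C6, and C6 sits on Pd1, which gives a chain from the metal to the ring.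

The drawing leaves us with questions. Which groups stand across the metal from each other, and does the alkene have to turn first? How far apart are C4 and C2 at each point? Does Pd1 let go of C2 before the saddle or after it? Does C4 leave the metal entirely? How much energy does the climb take, and what does the descent give back?

We take the ligand arrangement first. At the start C4 stands across Pd1 from P3, at the end C6 from P5, and no rearranged form was examined. At the start the alkene already lies near the plane of the other ligands, and the cost of turning it from an upright form is not counted. Now we follow the carbons. C4-C2 passes from 2.71 Å in the starting form to 2.03 Å at the top of the barrier and to 1.52 Å in the final form. Pd1-C4 is 2.06 Å in the starting form and 2.13 Å at the top of the barrier. Pd1-C2 comes to 2.31 Å at the top of the barrier, against 2.32 Å in the starting form and 2.71 Å in the final form. C6-C2 passes from 1.36 Å through 1.43 Å at the top of the barrier to 1.52 Å. Pd1-C6 is 2.11 Å at the top of the barrier and 2.06 Å in the final form. The angle C4-Pd1-C6 moves from 109° in the starting form to 91° at the top of the barrier. C4 stays on Pd1 at the end in a looser hold, drawn as an arrow. We then check the metal's other partners. At the top of the barrier Pd1-P3 comes to 2.26 Å; it is 2.34 Å in the starting form and 2.21 Å in the final form. OrbMol v2 was fitted to ωB97M-V/def2-TZVPD; a small network trained at this level on similar steps corrected its electronic energies. Before we read the energies, we add a last distance: in the starting form Pd1-P5 is 2.26 Å, at the top of the barrier 2.30 Å, in the final form 2.35 Å. Barriers are counted from the first minimum, in gas-phase electronic energy, unless said otherwise. The path passes through a saddle point 10.0 kcal/mol above the start in electronic energy. A single initial conformer stands behind the barrier. We also read a barrier that comes to 10.8 kcal/mol in free energy (298 K, one atmosphere, low modes treated after Grimme). The correction enters the electronic energy only, and the thermal terms are the potential's own. The end lies 15.8 kcal/mol below the start in electronic energy. That leaves a barrier that comes to 25.8 kcal/mol in electronic energy for the way back. In free energy at 298 K the end lies at -14.9 kcal/mol against the start. Only this one step of the cycle was calculated.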